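Start with what sits on the reacting carbons. The diene `[CH2:5]=[CH:4]/[CH:6]=[CH:8]/F` has a fluorine on C8, while its other end, C5, is a plain methylene. In the quinone `O=C1[CH:1]=[CH:3]C(=O)C(Cl)=C1`, C1 and C3 each carry one hydrogen and each stands next to a carbonyl group. The chlorine is on the other ring double bond, away from the reacting atoms. Two bonds form, C5-C3 and C8-C1. C4-C6 rises to a double bond, while C4-C5, C6-C8 and C1-C3 drop to single bonds. The product is `O=C1C=C(Cl)C(=O)[C@@H]2CC=C[C@@H](F)[C@H]12`, reached through a ring of six reacting atoms in the exo shape.

The forecaster reasoned that two carbonyl neighbours should make the quinone double bond a strong acceptor. It thought that the distant chlorine would add to this. Fluorine was expected to leave the diene close to an unsubstituted one in reactivity, perhaps a touch below it. The forecaster assumed that turning the diene into its cisoid form would cost something inside the barrier. For the reaction energy, the forecaster argued that trading two pi bonds for two sigma bonds should release a lot of energy. It reasoned that the fused ring would take some of that back.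

A convention comes before any value: unless something else is named, an energy here is an electronic energy at ωB97M-V/def2-TZVP on geometries from B3LYP-D3(BJ)/def2-SVP in the gas phase, and a barrier is counted from the separated molecules. For this saddle point the calculation finds a barrier in electronic energy above the separated molecules at ωB97M-V/def2-TZVP//B3LYP-D3(BJ)/def2-SVP in the gas phase that comes to 16.7 kcal/mol. The blind forecast of 17.0 kcal/mol for the barrier in electronic energy above the separated molecules at ωB97M-V/def2-TZVP//B3LYP-D3(BJ)/def2-SVP in the gas phase was 0.3 kcal/mol too high, which counts as a hit. On the product side, the blind forecast of -33.0 kcal/mol for the reaction energy in electronic energy between the separate, relaxed molecules of the two sides at ωB97M-V/def2-TZVP//B3LYP-D3(BJ)/def2-SVP in the gas phase was 12.6 kcal/mol too high.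

That barrier is one way of quoting the climb, and the same saddle point carries other values. The vibrations at rest come into the count: going from electronic energy to electronic energy with zero-point energy at B3LYP-D3(BJ)/def2-SVP in the gas phase raises the barrier, counted from the separated molecules, by 1.7 kcal/mol. With thermal terms, going from electronic energy to enthalpy at B3LYP-D3(BJ)/def2-SVP in the gas phase moves the barrier, counted from the separated molecules, by 0.9 kcal/mol, which counts as about the same. Next comes the free energy: going from electronic energy to free energy (harmonic, 1 atm) at B3LYP-D3(BJ)/def2-SVP in the gas phase raises the barrier, counted from the separated molecules, by 15.0 kcal/mol. The result there is a barrier in free energy (harmonic, 1 atm) above the separated molecules at ωB97M-V/def2-TZVP//B3LYP-D3(BJ)/def2-SVP in the gas phase that comes to 31.8 kcal/mol. Treating the soft vibrations differently leads to a barrier in free energy (low modes after Grimme, 1 atm) above the separated molecules at ωB97M-V/def2-TZVP//B3LYP-D3(BJ)/def2-SVP in the gas phase that comes to 32.4 kcal/mol. The standard state of a free energy for dissolved species is a fixed reference concentration of one mole per litre for every species, in place of a reference gas pressure. Quoted that way, this cycloaddition has a barrier in free energy (low modes after Grimme, 1 M) above the separated molecules at ωB97M-V/def2-TZVP//B3LYP-D3(BJ)/def2-SVP in the gas phase that comes to 30.5 kcal/mol.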